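`CCC(=O)/[CH:2]=[CH:6]/[C:1](C)(C)[S:3][C:5]#[N:7]`

We start with what sits on the atoms that will react. C1 carries two methyl groups and the sulfur S3, which is bonded to the cyano carbon C5. C2 carries the ketone carbonyl and is doubly bonded to C6. We draw the step on the board as `CCC(=O)/[CH:2]=[CH:6]/[C:1](C)(C)[S:3][C:5]#[N:7]>>CCC(=O)[C@H:2]([CH:6]=[C:1](C)C)[N:7]=[C:5]=[S:3]`. The step drawn here, read from left to right, is a [3,3]-sigmatropic rearrangement of an allylic cyanate or thiocyanate to an isocyanate or isothiocyanate.

Reading the drawing, N7-C2 forms and S3-C1 breaks, while C6-C2 drops to a single bond and C1-C6 rises to a double bond. C5-S3 rises to a double bond as well, and C5-N7 drops from a triple to a double bond. The reacting atoms form a ring of six atoms in the transition state.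

What should this cost us? From the structures one would expect the tertiary carbon C1 to let go of S3 easily. The forecaster reasoned that the two methyl groups should stabilise positive character at C1. The forecaster pictured the sulfur, carbon and nitrogen triad spreading the negative polarisation. The forecaster judged that the ketone would cost a little in lost conjugation, but that its pull on C2 would not hinder the attack of nitrogen. The forecaster expected an easy version of the rearrangement, with a barrier under that of a simple unsubstituted allylic thiocyanate.

For the overall energy, the forecaster reasoned that the isothiocyanate linkage should be the more stable one, and that the trisubstituted product alkene would help further. It expected the loss of enone conjugation to stand against this, and it judged the balance to be clearly downhill.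

Now we need energies. The setting, unless another is named: electronic energy, ωB97M-V/def2-TZVP//B3LYP-D3(BJ)/def2-SVP, the gas phase, with a barrier measured from the reactant at its lowest located minimum. The calculation arrives at a barrier of 24.8 kcal/mol at ωB97M-V/def2-TZVP//B3LYP-D3(BJ)/def2-SVP in the gas phase, in electronic energy, above the reactant at its lowest located minimum. The blind forecast of 24.0 kcal/mol for the barrier in electronic energy above the reactant at its lowest located minimum at ωB97M-V/def2-TZVP//B3LYP-D3(BJ)/def2-SVP in the gas phase was 0.8 kcal/mol too low, which counts as a hit.

From where do we count? Our other starting point gives a barrier of 24.8 kcal/mol at ωB97M-V/def2-TZVP//B3LYP-D3(BJ)/def2-SVP in the gas phase, in electronic energy, above the minimum at the reactant end of the path.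

Now we keep the geometries and vary the method. The barrier in electronic energy above the reactant at its lowest located minimum in the gas phase, always with the saddle point and the minima on both sides as optimised at B3LYP-D3(BJ)/def2-SVP, comes to 14.7 kcal/mol at B3LYP-D3(BJ)/def2-SVP, 23.5 kcal/mol at M06-2X/6-311+G(d,p), 22.8 kcal/mol at ωB97X-D/6-311+G(d,p) and 24.8 kcal/mol at ωB97M-V/def2-TZVP. We take the shifts one at a time. From B3LYP-D3(BJ)/def2-SVP to M06-2X/6-311+G(d,p)//B3LYP-D3(BJ)/def2-SVP the barrier, counted from the reactant at its lowest located minimum, rises by 8.8 kcal/mol; both barriers are in electronic energy in the gas phase. We write the next one beside it on the board. From B3LYP-D3(BJ)/def2-SVP to ωB97X-D/6-311+G(d,p)//B3LYP-D3(BJ)/def2-SVP the barrier, counted from the reactant at its lowest located minimum, rises by 8.1 kcal/mol; both barriers are in electronic energy in the gas phase.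

Where does the step lead? The path closes with a -1.0 kcal/mol reaction energy at ωB97M-V/def2-TZVP//B3LYP-D3(BJ)/def2-SVP in the gas phase, in electronic energy, between the minima at the two ends of the path. We also note a -8.0 kcal/mol reaction energy at B3LYP-D3(BJ)/def2-SVP in the gas phase, in electronic energy, between the minima at the two ends of the path. The board then gets a -2.0 kcal/mol reaction energy at ωB97M-V/def2-TZVP//B3LYP-D3(BJ)/def2-SVP in the gas phase, in electronic energy, between the reactant and the product, each at its lowest located minimum. The blind forecast of -7.0 kcal/mol for the reaction energy in electronic energy between the reactant and the product, each at its lowest located minimum at ωB97M-V/def2-TZVP//B3LYP-D3(BJ)/def2-SVP in the gas phase was 5.0 kcal/mol too low.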